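At the reactant end of the path stand two molecules, each with its bonds as drawn on the left of this scheme: `C=C/[CH:2]=[N+:6](/C)[O-:7].CC/[CH:4]=[N:5]/C>>C=C[C@@H:2]1[N:6](C)[O:7][N:5](C)[C@@H:4]1CC`. The step drawn here, read from left to right, is a 1,3-dipolar cycloaddition of a nitrone to an imine. This way round is one of two ways in which these two partners could add; calculation alone does not settle which way such partners take in an experiment.

On the left, C2 carries a vinyl group and is joined by a double bond to N6, which also carries a methyl group and O7. Formally, N6 bears the positive charge and O7 the negative one. In the second molecule, C4 carries an ethyl group and is joined by a double bond to N5, which carries a methyl group; this molecule bears no formal charge. Two bonds form, C2-C4 and O7-N5. C2-N6 drops to a single bond, and C4-N5 drops to a single bond. On the right, C2, N6, O7, N5 and C4 make up a ring of five atoms, in which no formal charge remains; the vinyl group stays on C2 and the ethyl group on C4. The transition state of this path is exo, and its reacting atoms form a ring of five atoms.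

Throughout, unless something else is named, barriers are counted from the complex of the two partners and given in electronic energy, in the gas phase, at B3LYP-D3(BJ)/def2-SVP. For the bonds, the bond orders are of Wiberg's kind, in the IAO basis and the charges are IAO charges.

Two pairs of atoms carry the story from here, C2 with C4 and O7 with N5. How far apart do they stand at the middle of the stretch in which the bonds change, and what energy does that point have? In the calculation, the point at 50% of the stretch of the path in which the bonds change has an electronic energy at B3LYP-D3(BJ)/def2-SVP in the gas phase of 33.2 kcal/mol above the complex of the two partners, with 2.00 Å for C2-C4 (bond order 0.45), 2.16 Å for O7-N5 (0.30).

Where does the transition state lie? 56% of the stretch of the path in which the bonds change lies before the transition state. How high does it stand? The climb comes out as a barrier of 33.9 kcal/mol in electronic energy above the complex of the two partners at B3LYP-D3(BJ)/def2-SVP in the gas phase. Beside it stands a barrier of 36.5 kcal/mol in electronic energy above the complex of the two partners at ωB97M-V/def2-TZVP//B3LYP-D3(BJ)/def2-SVP in the gas phase.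

How far have the two forming bonds come there? At the transition state the two forming bonds stand, on average, at 50% of their change in bond order; under 40% counts as early and over 60% as late, so it is central; the per cent of the stretch measures something else, the place on the way. The path runs in one stage.

Then the same two bonds, C2-C4 and O7-N5, are read once more: the point at 100% of the stretch of the path in which the bonds change has an electronic energy at B3LYP-D3(BJ)/def2-SVP in the gas phase of 22.0 kcal/mol above the complex of the two partners, with 1.58 Å for C2-C4 (bond order 0.92), 1.59 Å for O7-N5 (0.83). Still, at 100% of that stretch the path is not yet at its end: the energy there lies 2.9 kcal/mol above the minimum at the product end of the path. The calculation gives a 19.1 kcal/mol reaction energy in electronic energy between the minima at the two ends of the path at B3LYP-D3(BJ)/def2-SVP in the gas phase.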